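Which bonds are made and broken in `C[N+:3]([C-:4](F)[CH:1]=[CH2:9])=[CH2:5]>>C[N:3]1[C:4](F)=[CH:1][CH2:9][CH2:5]1`, and how does the barrier of this step stand among the steps of its class?

The one bond to be made is C5-C9; no atom leaves and no bond is broken outright, and the remaining changes are changes of order in N3-C5, C1-C9 and C4-C1. As drawn, from left to right, this step is a 1,5-electrocyclisation of a C-vinyl azomethine ylide.

In the reactant five atoms form an open chain, running C5, N3, C4, C1, C9. C5 is a methylene end, double-bonded to N3. N3 carries the formal positive charge and a methyl group, and a single bond joins it to C4. C4 carries the formal negative charge and a fluorine atom, and it also bears the vinyl group. The inner carbon of that vinyl group is C1, which has one hydrogen, and its methylene end is C9, double-bonded to C1.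

The two methylene ends, C5 and C9, are the atoms that meet, and C5-C9 forms between them. N3-C5 drops to a single bond, C1-C9 drops to a single bond, and C4-C1 rises to a double bond. The product `C[N:3]1[CH2:5][CH2:9][CH:1]=[C:4]1F` is neutral, and the formal charges on N3 and C4 are gone. What is new in it is a five-membered ring of N3, C4, C1, C9 and C5, in which C4 bears the fluorine atom and N3 the methyl group.

Gas phase, electronic energies, barriers from the reactant at its lowest located minimum; the geometries come from B3LYP-D3(BJ)/def2-SVP. This step's barrier reads 10.3 kcal/mol at B3LYP-D3(BJ)/def2-SVP and 8.3 kcal/mol at ωB97M-V/def2-TZVP, a move by -2.0 kcal/mol. Eight of ten of the 93 steps of its class computed alike show a move between -1.9 kcal/mol and -0.6 kcal/mol, with a median of -1.6 kcal/mol: this step lies under the lower end of that span. For a next step of this class computed alike: add the class's median to the barrier at B3LYP-D3(BJ)/def2-SVP and allow for 1.0 kcal/mol: in eight of ten or more of these steps the sum lay that near the barrier at ωB97M-V/def2-TZVP. For this step the sum is 8.7 kcal/mol and the barrier at ωB97M-V/def2-TZVP 8.3 kcal/mol: 0.4 kcal/mol apart, within the allowance; the allowance is the longer of the span's two sides, so a step beyond the span's nearer end can still lie within the allowance; without the median added the miss is 2.0 kcal/mol; this step is itself among the 93 steps counted.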